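Student: In `COC(=O)[N-:7]/[N+:2](C)=[N:8]/C.C/[CH:4]=[CH:9]\C>>COC(=O)[N:7]1[N:2](C)[N:8](C)[C@H:4](C)[C@@H:9]1C`, which bonds have to be made and broken, and what barrier does the calculation give for this step?

Tutor: Two bonds have to be made, N8-C4 and N7-C9, and the drawing breaks none. As drawn, from left to right, this step is a 1,3-dipolar cycloaddition of an azimine to an alkene. Start with the azimine, `C/[N:8]=[N+:2](\C)[N-:7]C(=O)OC`, a chain of three nitrogen atoms: N7, N2 and N8. N7 carries the formal negative charge and the methoxycarbonyl group. N2 carries the formal positive charge and a methyl group, and a double bond joins it to N8. N8 bears a methyl group of its own. In the alkene, `C/[CH:4]=[CH:9]\C`, a double bond joins C4 and C9, and each of these carbons bears one methyl group and one hydrogen. N8-N2 drops to a single bond, and C4-C9 drops to a single bond. The product, `COC(=O)[N:7]1[C@@H:9](C)[C@@H:4](C)[N:8](C)[N:2]1C`, has a new five-membered ring made of N7, N2, N8, C4 and C9, and N7 and N2 have lost their formal charges.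

Both barriers count from the separated molecules, at B3LYP-D3(BJ)/def2-SVP in the gas phase, with geometries and harmonic frequencies of that level; in this class two molecules meet at the saddle point. To the electronic barrier is added the change in zero-point energy, the energy that a molecule's vibrations keep even at absolute zero. This step's barrier: 4.1 kcal/mol in electronic energy, 5.6 kcal/mol with zero-point energy; the correction is +1.5 kcal/mol. In the 198 steps counted for this class the median correction is +1.6 kcal/mol, four in five from +1.2 kcal/mol to +2.0 kcal/mol; this step's correction lies inside that range. For a further step of the class: its electronic barrier plus 1.6 kcal/mol, margin 0.4 kcal/mol: enough in at least four of five counted steps. Tried on this step: 4.1 kcal/mol and 1.6 kcal/mol add up to 5.7 kcal/mol; the calculation gives 5.6 kcal/mol: 0.1 kcal/mol off, inside the margin. B3LYP-D3(BJ)/def2-SVP puts this step's electronic barrier too low: on the same geometries ωB97M-V/def2-TZVP gives 11.1 kcal/mol.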